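Let us start with what sits on the reacting atoms of `COc1ccc(-[c:11]2[n:2][n:6][cH:5][n:3][n:1]2)cc1` and `C[C:7]#[CH:8]`. C11 carries the methoxyphenyl group and has N1 and N2 as ring neighbours. C5, the other carbon of that six-membered ring, carries a hydrogen and has N3 and N6 as neighbours. On the other partner, C7 carries the methyl group and C8 a hydrogen, and the two are joined by a triple bond.

We draw the whole step out: `COc1ccc(-[c:11]2[n:2][n:6][cH:5][n:3][n:1]2)cc1.C[C:7]#[CH:8]>>COc1ccc([C@@:11]23[N:2]=[N:6][C@@H:5]([N:3]=[N:1]2)[CH:8]=[C:7]3C)cc1`.

The step drawn here, read from left to right, is a Diels-Alder reaction of an azine with an alkyne.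

Reading the two sides against each other, we see two bonds form, C11-C7 and C5-C8. C7-C8 drops to a double bond. N1-N3 rises to a double bond, and so does N2-N6. C11-N1, C11-N2, N3-C5 and N6-C5 each drop to a single bond.

The saddle point and the minima on both sides are optimised at B3LYP-D3(BJ)/def2-SVP, and every other level is a single point on those geometries. So we have open questions for the board. How high is the barrier at the geometry's own level? What does each of the other levels do to that number? And what does the reaction energy come to at each of them?

One line goes on the board ahead of any energy: unless something else is named, barriers are counted from the separated molecules and given in electronic energy, in the gas phase, at B3LYP-D3(BJ)/def2-SVP.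

The names of the levels suggest an order: the same functional with another basis set, then another functional on the same basis set, then the two names that differ in both.

Take the basis set alone, and going from B3LYP-D3(BJ)/def2-SVP to B3LYP-D3(BJ)/6-31G(d)//B3LYP-D3(BJ)/def2-SVP, in electronic energy in the gas phase, lowers the barrier, counted from the separated molecules, by 1.8 kcal/mol. With a new functional on the same basis set, going from B3LYP-D3(BJ)/def2-SVP to PBE0-D3(BJ)/def2-SVP//B3LYP-D3(BJ)/def2-SVP, in electronic energy in the gas phase, lowers the barrier, counted from the separated molecules, by 3.1 kcal/mol. For the third single point, going from B3LYP-D3(BJ)/def2-SVP to M06-2X/6-311+G(d,p)//B3LYP-D3(BJ)/def2-SVP, in electronic energy in the gas phase, raises the barrier, counted from the separated molecules, by 2.4 kcal/mol. For the fourth, going from B3LYP-D3(BJ)/def2-SVP to ωB97M-V/def2-TZVP//B3LYP-D3(BJ)/def2-SVP, in electronic energy in the gas phase, raises the barrier, counted from the separated molecules, by 4.4 kcal/mol.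

Now we write down the barriers themselves, in the same order. The calculation gives the step a barrier that comes to 13.9 kcal/mol in electronic energy above the separated molecules at B3LYP-D3(BJ)/def2-SVP in the gas phase. The first single point has a barrier that comes to 12.1 kcal/mol in electronic energy above the separated molecules at B3LYP-D3(BJ)/6-31G(d)//B3LYP-D3(BJ)/def2-SVP in the gas phase. Next on the board stands a barrier that comes to 10.8 kcal/mol in electronic energy above the separated molecules at PBE0-D3(BJ)/def2-SVP//B3LYP-D3(BJ)/def2-SVP in the gas phase. The third single point brings a barrier that comes to 16.3 kcal/mol in electronic energy above the separated molecules at M06-2X/6-311+G(d,p)//B3LYP-D3(BJ)/def2-SVP in the gas phase. The fourth leaves us with a barrier that comes to 18.3 kcal/mol in electronic energy above the separated molecules at ωB97M-V/def2-TZVP//B3LYP-D3(BJ)/def2-SVP in the gas phase.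

That leaves the two ends of the step, the separate starting molecules against the bridged product. For these the calculation has a reaction energy of -33.7 kcal/mol in electronic energy between the separate, relaxed molecules of the two sides at B3LYP-D3(BJ)/def2-SVP in the gas phase. The first single point comes with a reaction energy of -36.7 kcal/mol in electronic energy between the separate, relaxed molecules of the two sides at B3LYP-D3(BJ)/6-31G(d)//B3LYP-D3(BJ)/def2-SVP in the gas phase. Next we note a reaction energy of -42.8 kcal/mol in electronic energy between the separate, relaxed molecules of the two sides at PBE0-D3(BJ)/def2-SVP//B3LYP-D3(BJ)/def2-SVP in the gas phase. The third single point brings a reaction energy of -34.5 kcal/mol in electronic energy between the separate, relaxed molecules of the two sides at M06-2X/6-311+G(d,p)//B3LYP-D3(BJ)/def2-SVP in the gas phase. The fourth closes the column with a reaction energy of -35.6 kcal/mol in electronic energy between the separate, relaxed molecules of the two sides at ωB97M-V/def2-TZVP//B3LYP-D3(BJ)/def2-SVP in the gas phase.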